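Look at the groups that sit on the reacting atoms in this reaction: `CC(C)/[CH:2]=[S+:8]/[O-:9].c1csc([CH:4]=[CH2:5])n1>>CC(C)[C@H:2]1[S:8][O:9][C@@H:4](c2nccs2)[CH2:5]1`. The step drawn here, read from left to right, is a 1,3-dipolar cycloaddition of a sulfine (a thiocarbonyl oxide) to an alkene.

What does the left-hand molecule carry? C2 bears one hydrogen and an isopropyl group, and a double bond joins it to S8. S8 has a formal positive charge and holds O9, which has a formal negative charge. C2, S8 and O9 thus make a chain of three atoms, with the isopropyl group on its carbon end. And the partner? Its alkene has two carbons: C5 is a methylene end with two hydrogens, and C4 bears one hydrogen and a thiazole ring. That ring has five members, among them a sulfur and a nitrogen, and C4 is attached to the ring carbon between those two atoms.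

Which bonds change? Two bonds form: C2-C5 joins the carbon end of the chain to the methylene end of the alkene, and O9-C4 joins the oxygen end to the carbon that bears the thiazole ring. C2-S8 drops to a single bond, and C5-C4 drops to a single bond. S8-O9 is drawn as a single bond on both sides of the arrow. The transition state is endo, and at the saddle point the reacting atoms form a ring of five atoms.

What is new in the product? A five-membered ring of three carbons, one sulfur and one oxygen, with no formal charges; C2 and C4 are now drawn as stereocentres.

The geometries come from B3LYP-D3(BJ)/def2-SVP; the barriers, electronic energies in the gas phase, count from the complex of the two partners. The two molecules first bind to a complex that lies 8.4 kcal/mol below them at B3LYP-D3(BJ)/def2-SVP; from the separated molecules the saddle point stands at 1.2 kcal/mol: the barriers here count from the complex, where the climb starts. The depth of the complex is no sharp number here: in a double-zeta basis close partners borrow each other's basis functions, and that lowers both the complex and the transition state by a few kcal/mol against the separated molecules. This step's barrier reads 9.6 kcal/mol at B3LYP-D3(BJ)/def2-SVP and 18.4 kcal/mol at ωB97M-V/def2-TZVP, a move by +8.8 kcal/mol. In its class, 450 steps computed alike, the same change comes to +8.0 kcal/mol in the median and to between +7.0 kcal/mol and +8.9 kcal/mol in eight of ten: this step lies inside that span. The barrier at B3LYP-D3(BJ)/def2-SVP with the class's median added came within 1.0 kcal/mol of the barrier at ωB97M-V/def2-TZVP in eight of ten or more of these steps: allow for as much on a next step of the class. This step's own sum, 17.6 kcal/mol, misses its barrier at ωB97M-V/def2-TZVP by 0.8 kcal/mol: within the allowance; with nothing added the two barriers lie 8.8 kcal/mol apart; this step is one of the 450 steps counted.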